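`c1ccc([N-:8][N+:4]#[CH:3])cc1.C1C[C:9](=[O:1])C1`

Two bonds have to be made, C3-O1 and N8-C9, and no drawn bond has to be broken outright: `c1ccc([N-:8][N+:4]#[CH:3])cc1.C1C[C:9](=[O:1])C1>>c1ccc([N:8]2[N:4]=[CH:3][O:1][C:9]23CCC3)cc1`. The step drawn here, read from left to right, is a 1,3-dipolar cycloaddition of a nitrile imine to a carbonyl group. On the left stand two molecules. One is `[CH:3]#[N+:4][N-:8]c1ccccc1`, a chain of three atoms, C3, N4 and N8: C3 carries one hydrogen and a triple bond to N4, N4 has the formal positive charge, and N8 has the formal negative charge and a phenyl group. The other is cyclobutanone, `[O:1]=[C:9]1CCC1`, whose carbonyl carbon C9 belongs to a four-membered ring of carbons and has a double bond to O1. On the right stands one molecule, `[CH:3]1=[N:4][N:8](c2ccccc2)[C:9]2(CCC2)[O:1]1`, which has no formal charges. The new bond C3-O1 joins the carbon with the hydrogen to the carbonyl oxygen, and the new bond N8-C9 joins the nitrogen with the phenyl group to the carbonyl carbon. C3-N4 is a double bond on this side, and O1-C9 drops to a single bond. The new ring has five members: O1, C3, N4, N8 and C9. C9 belongs to both rings, the five-membered one and the four-membered one, and carries O1, N8 and two ring methylene groups. Electronic energies in the gas phase are used throughout; both levels are run on one set of geometries, from B3LYP-D3(BJ)/def2-SVP; each reaction energy is taken between the separate, relaxed molecules of the two sides. This step's reaction energy is -40.6 kcal/mol at B3LYP/def2-SVP and -48.6 kcal/mol at B3LYP-D3(BJ)/def2-SVP: a shift of -8.0 kcal/mol. Within the class, over 67 counted steps, shifts run from -8.0 kcal/mol to -4.3 kcal/mol in eight cases of ten, with a median of -6.0 kcal/mol; this step, one of those counted, lies at the lower end of that span. For a further step in this class, the estimate of the reaction energy at B3LYP-D3(BJ)/def2-SVP is the value at B3LYP/def2-SVP less 6.0 kcal/mol; 2.0 kcal/mol is the margin, as far as that span reaches from the median; what the margin covers is the shift's spread among the counted steps, not the error of either level. Worked on this step, -40.6 kcal/mol less 6.0 kcal/mol makes -46.6 kcal/mol; the calculation at B3LYP-D3(BJ)/def2-SVP has -48.6 kcal/mol, 2.0 kcal/mol away, inside the margin.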